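Which bonds have to be made and which broken in `CO[C:7](=[CH2:9])[C:8](OC)=[CH2:4].c1coc([C:3](c2ccco2)=[S:5])c1>>CO[C:7]1=[C:8](OC)[CH2:4][S:5][C:3](c2ccco2)(c2ccco2)[CH2:9]1`, starting from C9-C3 and C4-S5?

As drawn, from left to right, this step is a hetero-Diels-Alder reaction of a diene with a thiocarbonyl compound.

Two bonds form: C9-C3 joins the methylene end C9 to C3, and C4-S5 joins the methylene end C4 to the sulfur S5. No pair of atoms bonded on the left stands apart on the right, so no bond breaks outright. The remaining changes lie between atoms that stay joined. C9-C7 drops to a single bond. C8-C4 drops to a single bond. C3-S5 drops to a single bond. C7-C8 rises to a double bond.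

Now the molecules themselves. On the left stand two of them. One is a chain of four carbons, C9, C7, C8 and C4, drawn with a double bond at each end and a single bond in the middle. C7 and C8 each carry a methoxy group, attached through its oxygen, and C9 and C4 each carry two hydrogens. The other molecule has a carbon, C3, doubly bonded to a sulfur, S5. C3 carries two furan rings, each attached through the ring carbon next to the ring oxygen, and S5 has C3 as its only neighbour. On the right stands one molecule, which contains a six-membered ring of five carbons and one sulfur. Its ring atoms, in order, are C7, C8, C4, S5, C3 and C9. C3 is now bonded to S5, to C9 and to a carbon of each furan ring, and it holds no hydrogen.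

Each reaction energy is taken between the separate, relaxed molecules of the two sides; electronic energies in the gas phase are used throughout; the two levels differ in how the energy is computed, not in the structures: the geometries are those of B3LYP-D3(BJ)/def2-SVP. The reaction energy of this step is -20.6 kcal/mol at M06-2X/def2-TZVP, -25.0 kcal/mol at ωB97M-V/def2-TZVP, a shift of -4.4 kcal/mol. Among the 160 steps counted for this class, the median shift is -2.8 kcal/mol, with eight of ten between -4.3 kcal/mol and -1.4 kcal/mol; this step, one of those counted, lies under that span. For a further step in this class, take 2.8 kcal/mol off the value at M06-2X/def2-TZVP, and the result estimates that step's reaction energy at ωB97M-V/def2-TZVP, give or take 1.5 kcal/mol, as far as that span reaches from the median; the margin is on the shift between the two levels alone, not on how accurate either level is; in this class the margin exceeds half of the median shift (1.5 kcal/mol against 2.8 kcal/mol): eight of ten counted steps shift the same way, by anything from -4.3 kcal/mol to -1.4 kcal/mol, so the rule gives the direction rather than the size. Applied to this step, the rule turns -20.6 kcal/mol into -23.4 kcal/mol (less 2.8 kcal/mol), against -25.0 kcal/mol at ωB97M-V/def2-TZVP, 1.6 kcal/mol away, outside the margin; taken over unchanged, the value at M06-2X/def2-TZVP would lie 4.4 kcal/mol from the one at ωB97M-V/def2-TZVP.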